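In `CO[C:4](=[CH2:6])[CH2:9][O:8][S@:5](=O)c1ccccc1` a methoxy group sits on C4, the middle carbon of the chain C6, C4, C9. C4 carries the double bond to the methylene end C6, and the other end, C9, is joined to O8. O8 links on to S5, which also holds a phenyl group and a further oxygen.

What becomes of these atoms? The whole change runs `CO[C:4](=[CH2:6])[CH2:9][O:8][S@:5](=O)c1ccccc1>>CO[C:4]([CH2:6][S:5](=O)(c1ccccc1)=[O:8])=[CH2:9]`. The step drawn here, read from left to right, is a [2,3] rearrangement of an allyl sulfinate to an allyl sulfone.

Which bonds have to change? C6-S5 forms and C9-O8 breaks. In the drawing, C4-C9 rises to a double bond, C6-C4 drops to a single bond, and O8-S5 rises to a double bond. The reacting atoms C4, C6, S5, O8 and C9 form a ring of five atoms at the transition state.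

How long are the two key bonds at that point? On the way in, the drawn reactant has C9-O8 measuring 1.43 Å at the reactant end of the path. The optimised saddle point has 2.61 Å for C6-S5 and 2.06 Å for C9-O8 at the transition state, and the new bond settles at C6-S5 measuring 1.84 Å at the product end of the path.

The bond orders are of Wiberg's kind, in the IAO basis and the charges are IAO charges, at B3LYP-D3(BJ)/def2-SVP. How far has each bond come at the saddle point? C9-O8 has made 62% of its change in bond order at the transition state, and C6-S5 has made 25% of its change in bond order. What of the sequence along the path? Along the path C9-O8 changes before C6-S5, and along the path the bonds change in one stage. Where does the structure lie between the two ends? The saddle point is central.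

How does the charge shift on the atoms of the O8-S5 link? O8 carries a charge of -0.57 e on O8 at the reactant end of the path and a charge of -0.74 e on O8 at the transition state. S5 carries a charge of 1.23 e on S5 at the reactant end of the path and a charge of 1.42 e on S5 at the transition state.

How high is the climb to this structure? Unless the sentence names something else, read every energy as electronic energy at ωB97M-V/def2-TZVP on geometries from B3LYP-D3(BJ)/def2-SVP in the gas phase and every barrier as measured from the reactant at its lowest located minimum. The calculation gives a barrier that comes to 42.5 kcal/mol in electronic energy above the reactant at its lowest located minimum at ωB97M-V/def2-TZVP//B3LYP-D3(BJ)/def2-SVP in the gas phase.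

Where does the step end? It closes with a reaction energy that comes to -11.7 kcal/mol in electronic energy between the reactant and the product, each at its lowest located minimum at ωB97M-V/def2-TZVP//B3LYP-D3(BJ)/def2-SVP in the gas phase.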